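Question: how does `CC[C@H]1[CH2:7][N:3]1[CH3:9]` lose a hydrogen molecule to give `[CH2-][N+]1=C[C@@H]1CC`, where on the path does the transition state lie, and how high is the barrier?

Start from the structures as drawn. The reactant is a three-membered ring made of the nitrogen N3, the ring carbon C7 and a third carbon that carries an ethyl group. N3 bears a methyl group whose carbon is C9. H9 sits on C9 and H7 sits on C7, so the two hydrogens hang on the two carbons that flank the nitrogen. With labels the step is `CC[C@@H]1[N:3]([CH3:9])[CH2:7]1>>CC[C@@H]1[N+:3]([CH2-:9])=[CH:7]1.[H][H]`. C9-H9 breaks. C7-H7 breaks. H7-H9 forms, and the hydrogen molecule `[H][H]` leaves. In the product N3 carries a formal positive charge and is drawn doubly bonded to C7, while C9 carries a formal negative charge. The reacting atoms H9, C9, N3, C7 and H7 make up a ring of five atoms at the transition state.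

What would one expect from these drawings alone? The forecaster reasoned that nothing in the reactant helps the step, and it thought that the ethyl group would play no part beyond weak induction. It expected the product to lie high above the reactant, so the barrier should be very high. The forecaster argued that two carbon-hydrogen bonds would have to stretch while the bond between the hydrogens would pay back only slowly. The forecaster pictured H7 leaving like a hydride and H9 leaving like a proton. It reasoned that the nitrogen lone pair would push toward C7, so the bond from C7 to H7 should change before the bond between the two hydrogens. The forecaster reasoned that a strongly uphill step should have a late transition state. The path was expected to cross one saddle point in two stages, with the hydride-like transfer coming ahead of the proton release.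

Now walk the path. Two conventions are needed: what follows is electronic energy at B3LYP-D3(BJ)/def2-SVP in the gas phase wherever nothing else is named, with each barrier counted from the minimum at the reactant end of the path, and by bond order is meant the Wiberg bond order in the IAO basis, by charge the IAO charge.

The place to look is the top of the energy profile, where all three bonds of the five-atom ring can be inspected side by side: at 49% of the stretch of the path in which the bonds change the electronic energy at B3LYP-D3(BJ)/def2-SVP in the gas phase is 80.7 kcal/mol above the minimum at the reactant end of the path, with H7-H9 at 0.91 Å (bond order 0.66), C9-H9 at 1.89 Å (0.26), C7-H7 at 1.70 Å (0.30). As for the position of the saddle point, the blind forecast that the transition state would be late holds: judged by how far the bond changes have come, the transition state is late. On the sequence of the two bonds at H7, the forecast that C7-H7 would change before H7-H9 along the path does not hold: along the path C7-H7 and H7-H9 change together. On the form of the path, the forecast that the path would run in two stages does not hold: the path runs in one stage.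

Next look at the product end of the stretch, where the hydrogen molecule stands off from the two carbons: at 96% of the stretch of the path in which the bonds change the electronic energy at B3LYP-D3(BJ)/def2-SVP in the gas phase is 73.6 kcal/mol above the minimum at the reactant end of the path, with H7-H9 at 0.79 Å (bond order 0.91), C9-H9 at 2.39 Å (0.05), C7-H7 at 2.16 Å (0.07).

How high is the climb? For the path itself the calculation gives a barrier of 80.7 kcal/mol in electronic energy above the minimum at the reactant end of the path at B3LYP-D3(BJ)/def2-SVP in the gas phase. A single-point energy on the same geometries gives a barrier of 89.0 kcal/mol in electronic energy above the minimum at the reactant end of the path at ωB97M-V/def2-TZVP//B3LYP-D3(BJ)/def2-SVP in the gas phase. On the height, the blind forecast of 100.0 kcal/mol for the barrier in electronic energy above the minimum at the reactant end of the path at B3LYP-D3(BJ)/def2-SVP in the gas phase came out 19.3 kcal/mol too high.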